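Which groups sit on the reacting atoms? The diene `CCS/[CH:1]=[CH:8]/[CH:4]=[CH2:5]` has the sulfur of an ethylthio group on its terminus C1, and its other terminus C5 is an unsubstituted methylene end. Between them stand C8 and C4, each bearing one hydrogen. The alkyne `O=[N+]([O-])[C:2]#[C:9]C(F)(F)F` has a nitro group on C2 and a trifluoromethyl group on C9.

What can these two molecules join? Each terminus of the diene must bond to one carbon of the alkyne, and there are two ways of pairing them. On the meta path C5 bonds to C2 and C1 bonds to C9: `CCS/[CH:1]=[CH:8]/[CH:4]=[CH2:5].O=[N+]([O-])[C:2]#[C:9]C(F)(F)F>>CCS[C@@H:1]1[CH:8]=[CH:4][CH2:5][C:2]([N+](=O)[O-])=[C:9]1C(F)(F)F`. On the ortho path C5 bonds to C9 and C1 bonds to C2: `CCS/[CH:1]=[CH:8]/[CH:4]=[CH2:5].O=[N+]([O-])[C:2]#[C:9]C(F)(F)F>>CCS[C@@H:1]1[CH:8]=[CH:4][CH2:5][C:9](C(F)(F)F)=[C:2]1[N+](=O)[O-]`. Either way a ring of six atoms closes. In the ortho product the nitro group stands on the ring carbon next to C1, and in the meta product that neighbour carries the trifluoromethyl group. In both products C4-C8 rises to a double bond, while C5-C4 and C8-C1 drop to single bonds. C2-C9, triple in the alkyne, is drawn double in the ring.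

What would one expect from the structures alone? The forecaster reasoned that the sulfur lone pair would raise the filled frontier orbital of the diene and put its largest coefficient on C5. It reasoned that the nitro group would govern the empty orbital of the alkyne and put the largest coefficient on C9. The trifluoromethyl group was thought to steer coefficients much less. The forecaster expected that matching C5 with C9 would give the ortho path the lower barrier. The meta pairing of C5 with C2 should be a mismatch that costs energy at the transition state. The forecaster judged that this mismatch would open a definite gap between the two barriers.

Unless the sentence names something else, read every energy as electronic energy at ωB97M-V/def2-TZVP on geometries from B3LYP-D3(BJ)/def2-SVP in the gas phase and every barrier as measured from the separated molecules. The blind forecast that the ortho path would have the lower barrier holds: the barrier in electronic energy above the separated molecules at ωB97M-V/def2-TZVP//B3LYP-D3(BJ)/def2-SVP in the gas phase on the ortho path, 4.8 kcal/mol, is lower than that on the meta path, 7.9 kcal/mol. As for the size of the separation, the blind forecast of 3.0 kcal/mol for the gap by which the ortho path would lie below the other, both barriers taken in electronic energy above the separated molecules at ωB97M-V/def2-TZVP//B3LYP-D3(BJ)/def2-SVP in the gas phase, came out 0.1 kcal/mol too small, which counts as a hit.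

How far have the new bonds come at the two transition states? At each of them the reacting atoms form a ring of six atoms. Bond orders are Wiberg bond orders in the IAO basis, at B3LYP-D3(BJ)/def2-SVP. For the meta path, C5-C2 has covered 27% of the way to its product bond order at the meta transition state, and C1-C9 has covered 13% of the way to its product bond order. Turning to the ortho path, C5-C9 has covered 28% of the way to its product bond order at the ortho transition state, and C1-C2 has covered 7% of the way to its product bond order. At the ortho transition state, C1-C2 is less advanced than C5-C9.

Which path does the calculation favour, then, and by what margin? The ortho path is favoured over the meta path, of the paths computed, and the barrier in electronic energy above the separated molecules at ωB97M-V/def2-TZVP//B3LYP-D3(BJ)/def2-SVP in the gas phase of the meta path lies 3.1 kcal/mol above that of the ortho path.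

What sets the two transition states apart? One measure is the position of each on its path. The transition state is early in both paths, and the mean share of their change in bond order that the two forming bonds have made at the ortho transition state, 17%, and that at the meta transition state, 20%, are about the same. A second measure is the synchronicity of the two forming bonds. The synchronicity at the ortho transition state, 0.38, is smaller than that at the meta transition state, 0.65.

Do the products differ in energy? The reaction energy in electronic energy between the separate, relaxed molecules of the two sides at ωB97M-V/def2-TZVP//B3LYP-D3(BJ)/def2-SVP in the gas phase on the ortho path, -84.5 kcal/mol, and that on the meta path, -83.9 kcal/mol, are about the same.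

What do the same two transition states come to at the level of the geometries? The barrier in electronic energy above the separated molecules at B3LYP-D3(BJ)/def2-SVP in the gas phase on the meta path, 1.1 kcal/mol, is higher than that on the ortho path, -3.7 kcal/mol.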